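A: The forecaster's first thought on seeing `O=[C:2]([CH:3]=[N+:9]=[N-:6])[CH2:1]CC1CCCC1>>[N:6]#[N:9].O=[C:2]=[CH:3][CH2:1]CC1CCCC1` was that the loss of dinitrogen and the shift of the alkyl group would be one coupled motion.

B: The step drawn here, read from left to right, is a Wolff rearrangement.

B: What can be read off the drawing itself?

A: The carbonyl carbon C2 carries two groups: the methylene C1, with its chain out to the cyclopentane ring, and the diazo carbon C3. C3 is bonded to N9, and N9 to the terminal N6. N9 bears the formal positive charge and N6 the formal negative one. On the right stand dinitrogen, `[N:6]#[N:9]`, and the ketene `O=[C:2]=[CH:3][CH2:1]CC1CCCC1`, in which C1 is bonded to C3. So C1-C3 forms, while C1-C2 and C3-N9 break, and C2-C3 rises to a double bond and N9-N6 to a triple bond.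

B: How did the forecaster get from there to the look of the transition state?

A: The forecaster reasoned that a stable dinitrogen molecule and a cumulated ketene would give the step a strong driving force. The forecaster concluded that so strong a drive would put the transition state early.

B: And the height of the barrier?

A: The forecaster judged a primary alkyl carbon to be a modest migrator, so it expected a barrier above the lowest conceivable one. The forecaster thought the poised diazo group and the lone pairs of the ketone oxygen would hold the barrier down. The forecaster thought the saturated cyclopentane ring too remote to change the barrier.

B: What geometry did that lead to?

A: The forecaster pictured C1 bridging C2 and C3 asymmetrically, leaning toward its starting position. It expected C1-C2 to be lengthened only moderately from a normal single bond. It expected C1-C3 to be still long.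

B: Now the calculation. What is the saddle point like, and what moves in it?

A: The transition state carries a single imaginary frequency of 308i cm-1. Of the stretching of the three forming and breaking bonds in the imaginary mode, C3-N9 makes up 78%.

B: What about the bond that the migrating carbon leaves?

A: The computed structures have C1-C2 at 1.52 Å at the reactant end of the path and C1-C2 at 1.60 Å at the transition state. The forecast of 1.72 Å for C1-C2 was 0.12 Å too long, which counts as a hit.

B: And the bond it goes on to make?

A: The optimised structures give C1-C3 at 1.52 Å at the product end of the path and C1-C3 at 2.23 Å at the transition state. The forecast of 2.15 Å for C1-C3 was 0.08 Å too short, which counts as a hit.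

B: What of the departing nitrogen?

A: Its bond to carbon appears with C3-N9 at 1.31 Å at the reactant end of the path and C3-N9 at 2.11 Å at the transition state.

B: How far has each bond come in electronic terms?

A: By bond order is meant the Wiberg bond order in the IAO basis, by charge the IAO charge, at B3LYP-D3(BJ)/def2-SVP. The saddle structure shows C1-C3 with a bond order of 0.18 at the transition state, C1-C2 with a bond order of 0.79 and C3-N9 with a bond order of 0.25. Beside these stand C2-C3 with a bond order of 1.39 and N9-N6 with a bond order of 2.90.

B: And as a share of each bond's whole change?

A: C1-C3 has made 18% of its change in bond order. C1-C2 has made 19% of its change in bond order. C3-N9 has made 81% of its change in bond order. On average the three forming and breaking bonds stand at 40% of their change in bond order. On the look of the saddle point, the blind forecast that the transition state would be early holds: the transition state is early. At the transition state, C3-N9 is further along than C1-C3, and at the transition state, C3-N9 is further along than C1-C2. Along the path the bonds change in one stage. Along the path C1-C3 lags behind C3-N9, and along the path C1-C2 lags behind C3-N9.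

B: What charge does N9 carry along the way?

A: The calculation has 0.26 e on N9 at the reactant end of the path and 0.03 e on N9 at the transition state.

B: Then the energies. Where does the whole step end up?

A: What follows is electronic energy at PBE0-D3(BJ)/def2-TZVP on geometries from B3LYP-D3(BJ)/def2-SVP in the gas phase wherever nothing else is named, with each barrier counted from the minimum at the reactant end of the path. The step has a reaction energy in electronic energy between the minima at the two ends of the path at PBE0-D3(BJ)/def2-TZVP//B3LYP-D3(BJ)/def2-SVP in the gas phase that comes to -24.3 kcal/mol.

B: Does a continuum medium shift the barrier?

A: Going from the gas phase to the SMD (solvation model based on density) continuum model of acetonitrile at B3LYP-D3(BJ)/def2-SVP, in electronic energy, moves the barrier, counted from the reactant at its lowest located minimum, by 0.1 kcal/mol, which counts as about the same. Likewise, going from the gas phase to the SMD (solvation model based on density) continuum model of toluene at B3LYP-D3(BJ)/def2-SVP, in electronic energy, moves the barrier, counted from the reactant at its lowest located minimum, by 0.6 kcal/mol, which counts as about the same.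

B: And how high is the climb itself, across the levels?

A: Keeping the structures of the saddle point and of the minima on both sides as B3LYP-D3(BJ)/def2-SVP gave them, the barrier in electronic energy above the minimum at the reactant end of the path in the gas phase is 43.0 kcal/mol at B3LYP-D3(BJ)/def2-SVP, 39.9 kcal/mol at M06-2X/6-31G(d), 37.8 kcal/mol at M06-2X/def2-TZVP, 39.3 kcal/mol at ωB97X-D/def2-TZVP and 42.4 kcal/mol at PBE0-D3(BJ)/def2-TZVP. The blind forecast of 26.0 kcal/mol for the barrier in electronic energy above the minimum at the reactant end of the path at PBE0-D3(BJ)/def2-TZVP//B3LYP-D3(BJ)/def2-SVP in the gas phase was 16.4 kcal/mol too low. With the geometries unchanged, a better level, ωB97M-V/def2-TZVP, gives this step a barrier of 34.1 kcal/mol and a reaction energy of -33.8 kcal/mol.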